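The question is what the step `CS[C:8](=[S:9])[O:6][CH2:5][CH2:7]C(F)(F)C(F)(F)F>>CS[C:8]([SH:9])=[O:6].FC(F)(F)C(F)(F)[CH:7]=[CH2:5]` does at its transition state and how high its barrier stands.

On seeing the structures the forecaster thought that S9 would reach back to pluck H7 from C7 as C5-O6 let go. The forecaster pictured a cyclic array of S9, C8, O6, C5, C7 and H7 for this transfer.

The step drawn here, read from left to right, is a Chugaev elimination.

The drawing shows what must change. C8 carries the methylthio group, the thione sulfur S9 and the oxygen O6. O6 is joined to the carbon C5, C5 is joined to C7, and C7 bears H7 and the pentafluoroethyl group. H7-S9 forms, while H7-C7 and C5-O6 break. C7-C5 rises to a double bond, O6-C8 rises to a double bond, and C8-S9 drops to a single bond. The two products are `CS[C:8](=[O:6])[SH:9]` and `[CH2:5]=[CH:7]C(F)(F)C(F)(F)F`. H7 ends on S9 in the first of these, C8 keeps S9, O6 and the methylthio group there, and C5 and C7 end as the two doubly bonded carbons of the second.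

The forecaster reasoned that the pentafluoroethyl group would be strongly electron withdrawing. It reasoned that this group would acidify H7 and help S9 take it. It thought that the same group would refuse to stabilise positive character at C7 or C5 as C5-O6 broke. The first effect should push the transition state toward more complete hydrogen transfer; the second should keep C5-O6 from running far ahead. The forecaster concluded that the transition state would be central. The forecaster argued that the departure of O6 from C5 would get no help from the fluorinated chain, so the barrier should stand slightly above the usual. From these arguments the forecaster inferred a value for the barrier and one length each for H7-C7 and C5-O6 at the transition state.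

The energy comes next. The level is ωB97M-V/def2-TZVP//B3LYP-D3(BJ)/def2-SVP in the gas phase and the energies are given in electronic energy, unless something else is named; a barrier is counted from the minimum at the reactant end of the path. The computed step has a reaction energy of 10.3 kcal/mol in electronic energy between the minima at the two ends of the path at ωB97M-V/def2-TZVP//B3LYP-D3(BJ)/def2-SVP in the gas phase. In the calculation the climb comes out as a barrier in electronic energy above the minimum at the reactant end of the path at ωB97M-V/def2-TZVP//B3LYP-D3(BJ)/def2-SVP in the gas phase that comes to 44.6 kcal/mol. The blind forecast of 38.0 kcal/mol for the barrier in electronic energy above the minimum at the reactant end of the path at ωB97M-V/def2-TZVP//B3LYP-D3(BJ)/def2-SVP in the gas phase came out 6.6 kcal/mol too low.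

The next question is what stands at the top of that climb. The optimised structure there has a single imaginary frequency of 884i cm-1. Along the path the bonds change in one stage.

Three distances describe the reacting atoms. Take H7-C7, with an H7-C7 distance of 1.10 Å at the reactant end of the path and an H7-C7 distance of 1.31 Å at the transition state. The forecast of 1.38 Å for H7-C7 came out 0.07 Å too long, which counts as a hit. Turn then to C5-O6, which has a C5-O6 distance of 1.43 Å at the reactant end of the path and a C5-O6 distance of 1.99 Å at the transition state. The forecast of 2.00 Å for C5-O6 came out 0.01 Å too long, which counts as a hit. The sulfur end of the transfer has an H7-S9 distance of 1.70 Å and an H7-S9 distance of 1.35 Å at the product end of the path. The four atoms H7, C7, C5 and O6 stand with an angle H7-C7-C5-O6 of 12° at the transition state.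

The electronic side of the same structure comes next. By bond order is meant the Wiberg bond order in the IAO basis, by charge the IAO charge, at B3LYP-D3(BJ)/def2-SVP. The three bonds that form or break carry an H7-C7 bond order of 0.49 at the transition state, a C5-O6 bond order of 0.37 and an H7-S9 bond order of 0.42. The bond order of C5-O6 at the transition state, 0.37, is smaller than that of H7-C7, 0.49. Along the ring, the calculation also has a C7-C5 bond order of 1.34 at the transition state, an O6-C8 bond order of 1.50 and a C8-S9 bond order of 1.28. For the oxygen of the ring the computed charges are O6 with a charge of -0.30 e at the reactant end of the path and O6 with a charge of -0.40 e at the transition state. On the sulfur side stand S9 with a charge of -0.19 e at the reactant end of the path and S9 with a charge of -0.14 e at the transition state.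

The motion across the barrier is shared out among the reacting bonds. H7-C7 makes up 50% of the stretching of the three forming and breaking bonds in the imaginary mode, and H7-S9 makes up 47% of the stretching of the three forming and breaking bonds in the imaginary mode. C5-O6 makes up 3% of the stretching of the three forming and breaking bonds in the imaginary mode.

The remaining measure is progress in bond order. H7-C7 has made 47% of its change in bond order at the transition state, and H7-S9 has made 43% of its change in bond order. At the transition state, H7-C7 and H7-S9 are about equally far along. C5-O6 has made 60% of its change in bond order at the transition state. On average the three forming and breaking bonds stand at 50% of their change in bond order. As for the look of the transition state, the blind forecast that the transition state would be central holds: the saddle point is central.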